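`FC(F)[C:2]([O:7][CH2:4][CH:6]=[CH2:9])=[S:8]>>FC(F)[C:2](=[O:7])[S:8][CH2:9][CH:6]=[CH2:4]`

`CC(C)[C:2]([O:7][CH2:4][CH:6]=[CH2:9])=[S:8]>>CC(C)[C:2](=[O:7])[S:8][CH2:9][CH:6]=[CH2:4]`

One class holds both reactions shown: taken from left to right as drawn, either one is a [3,3] rearrangement of an O-allylic thiono compound to the S-allylic thiolo compound, drawn as one step.

The two structures differ in a single group: the difluoromethyl member has a difluoromethyl group where the isopropyl member has an isopropyl group. On the left-hand side of each reaction, C2 is double-bonded to S8 and single-bonded to O7, and O7 carries the three-carbon allyl chain through C4, with C6-C9 as the double bond of that chain. On the right-hand side, S8 carries the chain through C9, and C4 is now the terminal alkene carbon. The right-hand side has the new bond S8-C9, and O7-C4 is lost. C2-O7 rises to a double bond, S8-C2 drops to a single bond, C4-C6 rises to a double bond, and C6-C9 drops to a single bond. On each side the changed group sits on C2, itself an atom whose bonds change, and C4, C6 and C9 lie further off.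

Neither kind of energy has structures of its own: structures and harmonic frequencies are those of B3LYP-D3(BJ)/def2-SVP; two reaction energies within 1.0 kcal/mol of each other are too close to call; otherwise the more negative one is named as the lower; neither the level nor the medium changes: each number is a reaction energy at B3LYP-D3(BJ)/def2-SVP in the gas phase; for both members the reaction energy is taken between the reactant and the product, each at its lowest located minimum, right-hand side less left-hand side; the conditions behind a free energy are an ideal gas at 1 atm for each molecule, and 298.15 K.

In electronic energy the difluoromethyl member shows a reaction energy of -10.9 kcal/mol, the isopropyl member one of -12.3 kcal/mol: a difference of 1.4 kcal/mol, and the isopropyl member lies lower.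

In free energy, -11.6 kcal/mol is computed as the reaction energy of the difluoromethyl member, -14.3 kcal/mol as that of the isopropyl member, so that the isopropyl member lies 2.7 kcal/mol lower.

The difference, the isopropyl member's reaction energy less the difluoromethyl member's, is what a formal exchange would cost or give: the isopropyl member's reaction forwards together with the difluoromethyl member's backwards.

Between electronic energy and free energy the shifts in reaction energy are -0.7 kcal/mol for the difluoromethyl member, -2.0 kcal/mol for the isopropyl member: the difference goes from -1.4 kcal/mol to -2.7 kcal/mol, a change of 1.3 kcal/mol.

From 121 reactions of this class 143 pairs were formed and counted: by size, reaction energies shift by 0.8 kcal/mol in the median and differences change by 0.5 kcal/mol; eight in ten differences change by no more than 1.2 kcal/mol; a lower member can be named in electronic energy in 64 pairs: in free energy the same member is lower in 47, the other in 1, and the call is too close in 16; this pair was itself counted.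

For one more pair from the class, the difference in electronic energy is kept as the estimate in free energy, with 1.2 kcal/mol either way covering eight cases out of ten; of the 64 ranked pairs the ranking survives in 47; single reaction energies are shifted more, but less than twice as much: 0.8 kcal/mol against 0.5 kcal/mol in the median; the accuracy of the harmonic treatment is not what these counts test.

In this pair the difference changes by 1.3 kcal/mol, outside the rule's 1.2 kcal/mol; the ranking is the same both times: the isopropyl member lies lower in electronic energy and in free energy.

How often such an estimate holds was counted on some computed cases of the class; for further cases it may hold less often.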